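Student: In `C(/c1ccnc2ccccc12)=C\[C@@H]1ONC([C:1](=O)[O-:2])=C1.[Br:3][CH2:8]C=C>>c1c(/C=C/[C@@H]2ONC([C:1](=O)[O:2][CH2:8]C=C)=C2)c2ccccc2nc1.[Br-:3]`, what changes, and how high does the barrier lie?

Tutor: Two bonds are at stake: O2-C8 forms and C8-Br3 breaks. The step is a displacement of halide from an alkyl halide by a carboxylate.

Now look at what sits on the reacting atoms. In the substrate, O2 carries the formal negative charge and is bonded to C1, and C1 also bears a doubly bonded oxygen. C1 is attached to a ring. That ring has five members, among them an oxygen and a nitrogen bonded to each other, and it holds a carbon-carbon double bond. A side chain with a further carbon-carbon double bond links the ring to a quinoline. In the allyl bromide, C8 is a methylene carbon bonded to Br3 and to a vinyl group. In the products, O2 and C8 are joined in an allyl ester, and Br3 is a bromide ion.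

That leaves four questions. How long are the two bonds at the saddle point? What bond order does each carry there? Which partner gives up charge? And how large is the barrier?

Take the lengths. The saddle point shows an O2-C8 length of 2.06 Å and C8-Br3 at 2.48 Å at the saddle. For comparison, the optimised structures have C8-Br3 measuring 1.98 Å at the reactant end of the path and O2-C8 measuring 1.44 Å at the product end.

For the next numbers, charges and Wiberg bond orders come from GFN2-xTB. The computation returns an O2-C8 bond order of 0.28 in the transition structure, alongside a C8-Br3 bond order of 0.48. What of the bond between O2 and C1? The same structure has a C1-O2 bond order of 1.38.

And the charge? The substrate has given up charge at the saddle point, and the allyl bromide has taken up charge at the transition state.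

Both energies and geometries were produced by OrbMol v2 (a neural network potential). Now the height of the step: gas-phase electronic energy is meant, counted from the partners' complex, unless said otherwise. The step comes out with a barrier of 15.1 kcal/mol. The barrier rests on a single starting conformer. The potential mimics ωB97M-V in def2-TZVPD.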